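Which groups sit on the reacting atoms in `CO[C:8]1=[CH:1][C@@H:2](OC)[C:3]1=O>>CO[C:8](/[CH:1]=[CH:2]/OC)=[C:3]=O`? A methoxy group and a hydrogen stand on C2, another methoxy group on C8, a hydrogen on C1, and the carbonyl oxygen on C3.

The step drawn here, read from left to right, is an electrocyclic ring opening of a cyclobutenone to a vinylketene.

What is each molecule? On the left stands a cyclobutenone, a four-membered ring. Its ring runs C8, C1, C2, C3, with the double bond drawn between C8 and C1 and a stereocentre at C2. On the right stands an open-chain vinylketene, in which C3 carries double bonds to its oxygen and to C8.

Which bonds change? C3-C2 breaks, and no bond forms between atoms that were apart. C8-C1 drops to a single bond, while C1-C2 and C3-C8 each rise to a double bond. The stereocentre at C2 is gone, and the new C1-C2 double bond is drawn trans.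

All energies are electronic energies in the gas phase; both levels are run on one set of geometries, from B3LYP-D3(BJ)/def2-SVP; by reaction energy is meant the difference between the reactant and the product, each at its lowest located minimum. This step's reaction energy is 8.2 kcal/mol at M06-2X/def2-TZVP and 11.2 kcal/mol at ωB97M-V/def2-TZVP, a shift of +3.0 kcal/mol. Among the 919 steps counted for this class, the median shift is +2.5 kcal/mol, with eight of ten between +2.0 kcal/mol and +3.1 kcal/mol; this step, one of those counted, lies inside that span. For a further step in this class, add 2.5 kcal/mol to its reaction energy at M06-2X/def2-TZVP to estimate the one at ωB97M-V/def2-TZVP; 0.6 kcal/mol is the margin, that span's farthest reach from its median; the margin tells how well the one level can stand in for the other in this class, not how accurate either is. For this step the rule yields 8.2 kcal/mol plus 2.5 kcal/mol, that is 10.7 kcal/mol; at ωB97M-V/def2-TZVP the calculation gives 11.2 kcal/mol, a gap of 0.5 kcal/mol, inside the margin.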